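`FC(F)(F)[C:8]#[N+:2][S-:5].C[C:1](C)=[CH:7]CC#N>>C[C:1]1(C)[C:8](C(F)(F)F)=[N:2][S:5][C@H:7]1CC#N`

`[CH:8]#[N+:2][S-:5].C[C:1](C)=[CH:7]CC#N>>C[C:1]1(C)[CH:8]=[N:2][S:5][C@@H:7]1CC#N`

Each of the two reactions drawn here, read from left to right, is a 1,3-dipolar cycloaddition of a nitrile sulfide to an alkene.

One change separates the two drawings: the trifluoromethyl member has a trifluoromethyl group on C8 of the nitrile sulfide, and the hydrogen member has a plain hydrogen there. C8 is itself a reacting atom, so the changed group sits directly on an atom that takes on a new bond. The nitrile sulfide is a three-atom chain: C8 triple-bonded to N2, N2 bonded to S5, with a formal plus on N2 and a formal minus on S5. The alkene is the same molecule in both members. C1 carries two methyl groups, C7 carries one hydrogen and a methylene ending in a cyano group, and C1 and C7 share the double bond. In both members two bonds form, C8-C1 and S5-C7, and none breaks as drawn. C8-N2 drops to a double bond and C1-C7 drops to a single bond. Each product is a neutral five-membered ring of three carbons, one nitrogen and one sulfur. In that ring, C8 keeps the changed group and C7 keeps the cyano-bearing side chain, while C1 holds its two methyl groups.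

Which barrier is the lower is said only for gaps over 1.0 kcal/mol; the two barriers have the same kind of zero: the separated molecules; the level and the medium stay the same throughout: B3LYP-D3(BJ)/def2-SVP, in the gas phase; both kinds of energy rest on the geometries computed at B3LYP-D3(BJ)/def2-SVP, and the harmonic frequencies are computed there too; the free energies are for 298.15 K, each molecule taken as an ideal gas at 1 atm; two freely moving molecules have become one body at the saddle point, which trades translation and rotation for vibration, and the free energy counts this trade where the electronic energy does not.

The trifluoromethyl member's barrier stands at 2.2 kcal/mol and the hydrogen member's at 5.8 kcal/mol in electronic energy; between the two lies a gap of 3.6 kcal/mol, the trifluoromethyl member being the lower.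

The trifluoromethyl member comes to a barrier of 17.6 kcal/mol in free energy, the hydrogen member to one of 19.0 kcal/mol: the two lie 1.4 kcal/mol apart, and the trifluoromethyl member has the lower barrier.

With the change of the kind of energy the trifluoromethyl member's barrier moves by +15.4 kcal/mol and the hydrogen member's by +13.2 kcal/mol; the hydrogen member's barrier less the trifluoromethyl member's makes a gap of +3.6 kcal/mol before the change and of +1.4 kcal/mol after, a move of 2.2 kcal/mol.

Among 522 counted pairs that 364 reactions of the class form, 13.0 kcal/mol is the median size of a barrier's move and 0.5 kcal/mol that of a gap's; eight of ten gaps move by 1.0 kcal/mol or less; where the gap is called in electronic energy, in 284 pairs, the order holds in free energy in 229, turns in 1 and is too close to call in 54; the count takes in this pair too.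

With a further pair of the class in view, the gap in free energy is estimated as the gap in electronic energy, plus or minus 1.0 kcal/mol in eight cases of ten; a single barrier is another matter: its median move, 13.0 kcal/mol, is at least twice the gap's, 0.5 kcal/mol; how true the harmonic treatment is lies outside these numbers.

With 2.2 kcal/mol, the move of this pair's gap lies beyond the allowance of 1.0 kcal/mol; and the order stands: the lower barrier is the trifluoromethyl member's in electronic energy and in free energy.

How often such an estimate holds was counted on some computed cases of the class; for further cases it may hold less often.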